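The 3-cyanophenyl member: `C[C:7]1(C)[CH:9]=[CH:3][CH:1]=[C:6](c2cccc(C#N)c2)[S:4]1>>C[C:7](C)=[CH:9]/[CH:3]=[CH:1]\[C:6](c1cccc(C#N)c1)=[S:4]`

The ethoxy member: `CCO[C:6]1=[CH:1][CH:3]=[CH:9][C:7](C)(C)[S:4]1>>CCO[C:6](/[CH:1]=[CH:3]\[CH:9]=[C:7](C)C)=[S:4]`

As drawn, from left to right, either reaction is a six-electron ring opening of a 2H-thiopyran, in which the bond from sulfur to the saturated ring carbon breaks, to an open-chain thiocarbonyl compound with a cis middle double bond.

The single change between the two structures is the group on C6: the 3-cyanophenyl member carries a phenyl ring there, joined to C6 through a ring carbon, with a cyano group meta to that link, while the ethoxy member carries an ethoxy group, joined to C6 through its oxygen. Each reactant is a six-membered ring of five carbons and one sulfur. Going round it in either member: S4, C6, C1, C3, C9, C7, and back to S4. The ring's two double bonds are C1-C6 and C9-C3, and C7 is the saturated ring carbon, holding two methyl groups.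

The one bond that breaks is S4-C7, and no new bond forms between separate atoms. The rest is a shift of the double bonds along the chain: S4-C6 rises to a double bond, C1-C6 drops to a single bond, C3-C1 rises to a double bond, C9-C3 drops to a single bond, and C7-C9 rises to a double bond.

C6 is not an end of the breaking bond. It is bonded directly to S4, which puts the changed group one atom along from that bond, on a carbon whose two ring bonds both change. The products are open chains from S4 to C7, with the two methyl groups on the C7 end: the 3-cyanophenyl member gives an aryl thioketone, the ethoxy member a thionoester.

The level B3LYP-D3(BJ)/def2-SVP and the gas phase apply to every barrier here; gaps of 1.0 kcal/mol or less are left uncalled; the zero of both barriers is the reactant at its lowest located minimum; each structure is optimised at B3LYP-D3(BJ)/def2-SVP, and the harmonic frequencies are computed on it at the same level; for the free energies every molecule counts as an ideal gas at 1 atm and 298.15 K.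

The barriers in electronic energy are 25.0 kcal/mol for the 3-cyanophenyl member and 16.4 kcal/mol for the ethoxy member: the two lie 8.6 kcal/mol apart, and the ethoxy member has the lower barrier.

The 3-cyanophenyl member comes to a barrier of 23.2 kcal/mol in free energy, the ethoxy member to one of 15.3 kcal/mol; between the two lies a gap of 7.9 kcal/mol, the ethoxy member being the lower.

The 3-cyanophenyl member's barrier moves by -1.8 kcal/mol from electronic energy to free energy, the ethoxy member's by -1.1 kcal/mol; the gap between the two, counted as the ethoxy member's barrier less the 3-cyanophenyl member's, changes from -8.6 kcal/mol to -7.9 kcal/mol, by 0.7 kcal/mol.

For the 263 pairs counted in this class, which 242 reactions make up, by size, the median move is 1.6 kcal/mol for a barrier and 0.2 kcal/mol for a gap, and eight gaps of ten move by 0.7 kcal/mol or less; 160 of the pairs have a gap that is called in electronic energy: in free energy the order is kept in 150 of these, turned round in none and too close to call in 10; the count takes in this pair too.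

If a further pair of this class is in question, the gap in free energy is usually found within 0.7 kcal/mol of the gap in electronic energy; against a gap's 0.2 kcal/mol, a barrier's own median move is 1.6 kcal/mol: twice as much or more; none of these numbers says how accurate the harmonic treatment is.

Here the gap moves by 0.7 kcal/mol, which is within the allowance of 0.7 kcal/mol; the ethoxy member has the lower barrier in electronic energy and in free energy alike: the order holds.

How often such an estimate holds was counted on some computed cases of the class; for further cases it may hold less often.

With the geometries unchanged, a better level, ωB97M-V/def2-TZVP, gives electronic barriers of 32.7 kcal/mol for the 3-cyanophenyl member and 25.4 kcal/mol for the ethoxy member.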